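`C[O:7][C:9](C)(C)[CH:1](N)[CH2:3]N`

Notes for later, starting at the reacting atoms. C9 carries a methoxy group through O7, plus two methyl groups; its neighbour C1 carries one hydrogen, a primary amino group and C3, the methylene carbon of an aminomethyl group. The step as drawn: `C[O:7][C:9](C)(C)[CH:1](N)[CH2:3]N>>C[O:7][CH:1](N)[C:9](C)(C)[CH2:3]N`.

In this step a carbon-carbon bond forms, a carbon-oxygen bond forms, a carbon-carbon bond breaks and a carbon-oxygen bond breaks; the steps of its class, steps that start from one molecule, taken from two public data sets and computed anew, all share this pattern of bonds between the same elements. The class takes in which changing bonds share an atom and leaves out all else in a structure; in size the members go up to 10 non-hydrogen atoms.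

The reactant `C[O:7][C:9](C)(C)[CH:1](N)[CH2:3]N` is an open-chain ether with two primary amino groups, and C9 has no hydrogen on it. The four reacting atoms are C1, C3, C9 and O7, and the two groups that change carbon are the methoxy group and the aminomethyl group. C9-O7 breaks and C1-O7 forms: the methoxy oxygen passes from C9 to C1. C1-C3 breaks and C9-C3 forms: C3, with its amino group, passes from C1 to C9. At the saddle point C1, C3, C9 and O7 form a ring of four atoms. In the product `C[O:7][CH:1](N)[C:9](C)(C)[CH2:3]N`, C1 now bears O7, its amino group and its hydrogen, with both heteroatoms on one carbon. C9 now bears C3 and the two methyl groups, and no oxygen is left on it.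

The geometries come from B3LYP-D3(BJ)/def2-SVP; the barriers, electronic energies in the gas phase, count from the minimum at the reactant end of the path. From M06-2X/def2-TZVP to ωB97M-V/def2-TZVP this step's barrier goes from 84.1 kcal/mol to 82.7 kcal/mol: by -1.4 kcal/mol. Of its class 95 steps are computed alike: for them that move has a median of -1.0 kcal/mol, and eight of ten lie between -2.8 kcal/mol and -0.1 kcal/mol: this step lies inside that span. Here the allowance outweighs the class's median move, -1.0 kcal/mol; what carries over to a next step computed alike is the barrier at M06-2X/def2-TZVP plus the class's median, with an allowance of 1.8 kcal/mol, as an estimate of the barrier at ωB97M-V/def2-TZVP: eight of ten or more of the counted steps lay inside. If nothing is added, this step's barrier at M06-2X/def2-TZVP is 1.4 kcal/mol off the one at ωB97M-V/def2-TZVP; with the median added the sum reads 83.1 kcal/mol and misses by 0.4 kcal/mol: within the allowance. The 95 steps counted include this step.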